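In `c1cc([C:8]([CH:10]=[C:4]=[O:1])=[O:5])ccn1.C[C:3]#[CH:6]>>C[c:3]1[c:4](=[O:1])[cH:10][c:8](-c2ccncc2)[o:5][cH:6]1`, the ketone carbon C8 carries a pyridine ring and a double bond to O5; C8 is also bonded to C10, and C10 to the ketene carbon C4, which bears O1. The alkyne carries a methyl group on C3 and a hydrogen on C6. Two bonds form, O5-C6 and C4-C3. C8-C10 rises to a double bond, while O5-C8 and C10-C4 each drop to a single bond and C3-C6 drops from a triple to a double bond. As drawn, from left to right, this step is a [4+2] cycloaddition of an alpha-oxoketene with an alkyne to a 4H-pyran-4-one.

From the structures, the ketene carbon C4 should be strongly electrophilic, and the pyridyl ketone should increase that electrophilicity. The methyl group on C3 should raise the nucleophilic character of the alkyne somewhat. The forecaster reasoned that the stiffer pi system of an alkyne would make it a poorer partner than an alkene. The forecaster judged the height of the barrier from these points. For the overall change, the forecaster reasoned that two pi bonds would be traded for two sigma bonds. The conjugated ring with its pyridyl group should add to the gain. Consuming a ketene and a triple bond together should give a much larger release of energy than an ordinary cycloaddition of two alkenes.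

Unless something else is named, an energy here is an electronic energy at ωB97M-V/def2-TZVP on geometries from B3LYP-D3(BJ)/def2-SVP in the gas phase, and a barrier is counted from the separated molecules. The saddle point lies at a 24.2 kcal/mol barrier in electronic energy above the separated molecules at ωB97M-V/def2-TZVP//B3LYP-D3(BJ)/def2-SVP in the gas phase. The blind forecast of 22.0 kcal/mol for the barrier in electronic energy above the separated molecules at ωB97M-V/def2-TZVP//B3LYP-D3(BJ)/def2-SVP in the gas phase came out 2.2 kcal/mol too low.

Adding the vibrational zero-point term gives a 25.6 kcal/mol barrier in electronic energy with zero-point energy above the separated molecules at ωB97M-V/def2-TZVP//B3LYP-D3(BJ)/def2-SVP in the gas phase. The enthalpy of activation is the difference in enthalpy between the saddle point and the separated molecules, so it includes the thermal energy of motion and the pressure-volume term. For this quantity the calculation has a 25.0 kcal/mol barrier in enthalpy above the separated molecules at ωB97M-V/def2-TZVP//B3LYP-D3(BJ)/def2-SVP in the gas phase. The next kind of energy brings a 37.0 kcal/mol barrier in free energy (harmonic, 1 atm) above the separated molecules at ωB97M-V/def2-TZVP//B3LYP-D3(BJ)/def2-SVP in the gas phase. Treating the low modes after Grimme yields a 37.5 kcal/mol barrier in free energy (low modes after Grimme, 1 atm) above the separated molecules at ωB97M-V/def2-TZVP//B3LYP-D3(BJ)/def2-SVP in the gas phase. Changing the standard state gives a 35.1 kcal/mol barrier in free energy (harmonic, 1 M) above the separated molecules at ωB97M-V/def2-TZVP//B3LYP-D3(BJ)/def2-SVP in the gas phase and a 35.6 kcal/mol barrier in free energy (low modes after Grimme, 1 M) above the separated molecules at ωB97M-V/def2-TZVP//B3LYP-D3(BJ)/def2-SVP in the gas phase.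

The step leads to `Cc1coc(-c2ccncc2)cc1=O`. The overall change is a -56.1 kcal/mol reaction energy in electronic energy between the separate, relaxed molecules of the two sides at ωB97M-V/def2-TZVP//B3LYP-D3(BJ)/def2-SVP in the gas phase. The blind forecast of -57.0 kcal/mol for the reaction energy in electronic energy between the separate, relaxed molecules of the two sides at ωB97M-V/def2-TZVP//B3LYP-D3(BJ)/def2-SVP in the gas phase came out 0.9 kcal/mol too low, which counts as a hit. The path itself spans a -53.0 kcal/mol reaction energy in electronic energy between the minima at the two ends of the path at ωB97M-V/def2-TZVP//B3LYP-D3(BJ)/def2-SVP in the gas phase. The geometry method gives a -58.2 kcal/mol reaction energy in electronic energy between the minima at the two ends of the path at B3LYP-D3(BJ)/def2-SVP in the gas phase.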